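Question: how high is the barrier of the step `C=CC[N+:6](=[CH2:9])[O-:4].C1CC([CH:5]=[CH2:2])C1>>C=CC[N:6]1[CH2:9][CH2:2][C@H:5](C2CCC2)[O:4]1`, and how far does that number differ from one level of theory to another for the same saddle point?

Answer: two bonds have to be made, C9-C2 and O4-C5, and in the same step C9-N6 drops to a single bond and C2-C5 drops to a single bond. C9 is the methylene end of `C=CC[N+:6](=[CH2:9])[O-:4]`, bonded to N6, which also carries the allyl group and O4. C5 and C2 are the alkene carbons of `[CH2:2]=[CH:5]C1CCC1`, and C5 bears the cyclobutyl group. The product `C=CC[N:6]1[CH2:9][CH2:2][C@H:5](C2CCC2)[O:4]1` holds a five-membered ring that runs through N6, C9, C2, C5 and O4.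

As drawn, from left to right, this step is a 1,3-dipolar cycloaddition of a nitrone to an alkene.

The saddle point and the minima on both sides were optimised at B3LYP-D3(BJ)/def2-SVP, and every other level here is a single point on those geometries. At the saddle point the reacting atoms form a ring of five atoms, and the arrangement is endo. How high is the barrier at the geometry's own level, and what does each single point give for this saddle point?

Unless the sentence names something else, read every energy as electronic energy at B3LYP-D3(BJ)/def2-SVP in the gas phase and every barrier as measured from the separated molecules. The calculation gives the step a 5.8 kcal/mol barrier at B3LYP-D3(BJ)/def2-SVP in the gas phase, in electronic energy, above the separated molecules. The first single point yields an 11.0 kcal/mol barrier at B3LYP-D3(BJ)/def2-TZVP//B3LYP-D3(BJ)/def2-SVP in the gas phase, in electronic energy, above the separated molecules. Another single point gives a 4.7 kcal/mol barrier at PBE0-D3(BJ)/def2-SVP//B3LYP-D3(BJ)/def2-SVP in the gas phase, in electronic energy, above the separated molecules. Next comes a 7.4 kcal/mol barrier at M06-2X/6-31G(d)//B3LYP-D3(BJ)/def2-SVP in the gas phase, in electronic energy, above the separated molecules. The same saddle point then carries a 12.3 kcal/mol barrier at M06-2X/def2-TZVP//B3LYP-D3(BJ)/def2-SVP in the gas phase, in electronic energy, above the separated molecules. The final single point yields an 11.2 kcal/mol barrier at ωB97X-D/6-311+G(d,p)//B3LYP-D3(BJ)/def2-SVP in the gas phase, in electronic energy, above the separated molecules.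

Now the reaction energies, in the same sequence. The step starts from a reaction energy of -33.6 kcal/mol at B3LYP-D3(BJ)/def2-SVP in the gas phase, in electronic energy, between the separate, relaxed molecules of the two sides. The first single point yields a reaction energy of -26.7 kcal/mol at B3LYP-D3(BJ)/def2-TZVP//B3LYP-D3(BJ)/def2-SVP in the gas phase, in electronic energy, between the separate, relaxed molecules of the two sides. Another gives a reaction energy of -41.2 kcal/mol at PBE0-D3(BJ)/def2-SVP//B3LYP-D3(BJ)/def2-SVP in the gas phase, in electronic energy, between the separate, relaxed molecules of the two sides. Next comes a reaction energy of -44.4 kcal/mol at M06-2X/6-31G(d)//B3LYP-D3(BJ)/def2-SVP in the gas phase, in electronic energy, between the separate, relaxed molecules of the two sides, and then a reaction energy of -36.2 kcal/mol at M06-2X/def2-TZVP//B3LYP-D3(BJ)/def2-SVP in the gas phase, in electronic energy, between the separate, relaxed molecules of the two sides. The final single point yields a reaction energy of -35.9 kcal/mol at ωB97X-D/6-311+G(d,p)//B3LYP-D3(BJ)/def2-SVP in the gas phase, in electronic energy, between the separate, relaxed molecules of the two sides.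

How far, then, does each single point stand from the geometry's own level? Taking the barriers in the same sequence, set against B3LYP-D3(BJ)/def2-SVP, B3LYP-D3(BJ)/def2-TZVP//B3LYP-D3(BJ)/def2-SVP raises the barrier, counted from the separated molecules, by 5.2 kcal/mol; both barriers are in electronic energy in the gas phase. For the second single point, set against B3LYP-D3(BJ)/def2-SVP, PBE0-D3(BJ)/def2-SVP//B3LYP-D3(BJ)/def2-SVP lowers the barrier, counted from the separated molecules, by 1.1 kcal/mol; both barriers are in electronic energy in the gas phase. For the third, set against B3LYP-D3(BJ)/def2-SVP, M06-2X/6-31G(d)//B3LYP-D3(BJ)/def2-SVP raises the barrier, counted from the separated molecules, by 1.6 kcal/mol; both barriers are in electronic energy in the gas phase. For the fourth, set against B3LYP-D3(BJ)/def2-SVP, M06-2X/def2-TZVP//B3LYP-D3(BJ)/def2-SVP raises the barrier, counted from the separated molecules, by 6.5 kcal/mol; both barriers are in electronic energy in the gas phase. For the fifth, set against B3LYP-D3(BJ)/def2-SVP, ωB97X-D/6-311+G(d,p)//B3LYP-D3(BJ)/def2-SVP raises the barrier, counted from the separated molecules, by 5.4 kcal/mol; both barriers are in electronic energy in the gas phase.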